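Take nothing on trust and begin with the drawing: `COC/[C:5](=[CH:4]\CCC[CH:6]=[CH2:9])[CH:7]=[CH2:3]>>COC[C:5]1=[CH:7][CH2:3][CH2:9][C@H:6]2CCC[C@@H:4]21`. A methoxymethyl group sits on C5, the carbon joined to both C4 and C7, and its ether oxygen stands one carbon away from C5. C4 carries a chain of three methylene groups, and that chain ends at C6. C6 is double-bonded to C9, a terminal methylene, and C3 is the terminal methylene on C7. Which bonds must form? The drawing names two, C4-C6 and C3-C9. C5-C7 rises to a double bond, and C4-C5, C7-C3 and C6-C9 each drop to a single bond. The product as drawn has a five-membered ring fused to a six-membered ring, with the methoxymethyl group on the ring double bond.

The step drawn here, read from left to right, is an intramolecular Diels-Alder reaction.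

The forecaster reasoned that neither partner was activated. It judged that only the tether would help, so the barrier should be that of a plain thermal cycloaddition. The forecaster guessed a figure for that barrier. The forecaster argued that the tether would hold C4 and C6 close, while C3 and C9 would have to swing in from farther away. The forecaster concluded that C4-C6 should change before C3-C9. The forecaster expected a central transition state. The path should run in one stage.

Now to the calculation. Unless the sentence names something else, read every energy as electronic energy at B3LYP-D3(BJ)/def2-SVP in the gas phase and every barrier as measured from the minimum at the reactant end of the path. Bond orders are Wiberg bond orders in the IAO basis and charges are IAO charges.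

How far apart are C4 and C6, and C3 and C9, at the opening point of the stretch? Once 2% of the stretch of the path in which the bonds change lies behind, the electronic energy at B3LYP-D3(BJ)/def2-SVP in the gas phase has come to 9.8 kcal/mol above the minimum at the reactant end of the path; C4-C6 measures 2.63 Å (bond order 0.06), C3-C9 measures 2.76 Å (0.06).

Where on the path does the transition state lie? 45% of the stretch of the path in which the bonds change lies before the transition state.

And what does reaching it cost? The calculation gives a barrier that comes to 23.3 kcal/mol in electronic energy above the minimum at the reactant end of the path at ωB97M-V/def2-TZVP//B3LYP-D3(BJ)/def2-SVP in the gas phase. Beside it stands a barrier that comes to 19.6 kcal/mol in electronic energy above the minimum at the reactant end of the path at B3LYP-D3(BJ)/def2-SVP in the gas phase. The blind forecast of 26.0 kcal/mol for the barrier in electronic energy above the minimum at the reactant end of the path at B3LYP-D3(BJ)/def2-SVP in the gas phase turned out 6.4 kcal/mol too high.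

How far have the two forming bonds come at that saddle point? The blind forecast that the transition state would be central does not hold: early or late is judged here by the bond orders: on average the two forming bonds have come 35% of their way at the transition state (early under 40%, late over 60%), which makes it early; the place on the way, in per cent of the stretch, is a second measure.

Is one of C3-C9 and C4-C6 out in front there? At the transition state, C3-C9 and C4-C6 are about equally far along.

Which of the two changes sooner along the whole stretch? The blind forecast that C4-C6 would change before C3-C9 along the path does not hold: along the path C3-C9 and C4-C6 change together.

At which place does each bond reach the middle of its change? C4-C6 reaches half of its change at 55% of the stretch of the path in which the bonds change, and C3-C9 reaches half of its change at 53% of that stretch.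

In how many stages do the bonds change? The blind forecast that the path would run in one stage holds: along the path the bonds change in one stage.

How long are C4-C6 and C3-C9 once the transition state is passed? Once 97% of the stretch of the path in which the bonds change lies behind, the electronic energy at B3LYP-D3(BJ)/def2-SVP in the gas phase has come to 22.1 kcal/mol below the minimum at the reactant end of the path; C4-C6 measures 1.67 Å (bond order 0.91), C3-C9 measures 1.69 Å (0.95).

At 97% of that stretch the path is not yet at its end: the energy there lies 15.3 kcal/mol above the minimum at the product end of the path. The step has a reaction energy that comes to -37.4 kcal/mol in electronic energy between the minima at the two ends of the path at B3LYP-D3(BJ)/def2-SVP in the gas phase.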